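Start with what sits on the reacting atoms. In `C/[N:7]=[N+:3](/C)[O-:4]`, N7 carries a methyl group and is double-bonded to N3. N3 carries the second methyl group and also O4, with a formal plus charge on N3 and a formal minus charge on O4. In `[CH2:9]=[CH:6]OC`, C6 carries the methoxy group and a hydrogen, and C9 is the plain methylene end of the double bond. To reach `CO[C@@H:6]1[CH2:9][N:7](C)[N:3](C)[O:4]1`, the nitrogen end of one molecule has to join the methylene end of the other, and the oxygen has to join the carbon with the methoxy group. N7-C9 is one new bond and O4-C6 is the other. N7-N3 drops to a single bond, and C9-C6 drops to a single bond. The product is a ring of five atoms, in the order C6, O4, N3, N7, C9, with the methoxy group on C6. The saddle point on this route is exo, and its reacting atoms form a ring of five atoms.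

How high is that saddle point? And when one figure is quoted for it, what kind of energy and what level of theory does that figure stand for? Barriers are counted from the separated molecules; unless something else is named they are given in electronic energy, in the gas phase, at ωB97M-V/def2-TZVP//B3LYP-D3(BJ)/def2-SVP. Counted that way, the step has a barrier in electronic energy above the separated molecules at ωB97M-V/def2-TZVP//B3LYP-D3(BJ)/def2-SVP in the gas phase that comes to 26.8 kcal/mol.

Now go through the kinds of energy, beginning with the vibrations. With them the step shows a barrier in electronic energy with zero-point energy above the separated molecules at ωB97M-V/def2-TZVP//B3LYP-D3(BJ)/def2-SVP in the gas phase that comes to 28.0 kcal/mol. Enthalpy is next, with a barrier in enthalpy above the separated molecules at ωB97M-V/def2-TZVP//B3LYP-D3(BJ)/def2-SVP in the gas phase that comes to 27.2 kcal/mol.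

Then comes a barrier in free energy (harmonic, 1 atm) above the separated molecules at ωB97M-V/def2-TZVP//B3LYP-D3(BJ)/def2-SVP in the gas phase that comes to 41.0 kcal/mol. The free energy of activation is the quantity that goes into a rate equation: the cost of reaching the saddle point from the starting molecules at a given temperature and pressure. The low modes can be handled after Grimme, and then the step has a barrier in free energy (low modes after Grimme, 1 atm) above the separated molecules at ωB97M-V/def2-TZVP//B3LYP-D3(BJ)/def2-SVP in the gas phase that comes to 41.1 kcal/mol.

The standard state comes last. The harmonic treatment now gives a barrier in free energy (harmonic, 1 M) above the separated molecules at ωB97M-V/def2-TZVP//B3LYP-D3(BJ)/def2-SVP in the gas phase that comes to 39.1 kcal/mol, and the Grimme treatment gives a barrier in free energy (low modes after Grimme, 1 M) above the separated molecules at ωB97M-V/def2-TZVP//B3LYP-D3(BJ)/def2-SVP in the gas phase that comes to 39.2 kcal/mol. Seen as a shift, going from electronic energy to free energy (low modes after Grimme, 1 M) at B3LYP-D3(BJ)/def2-SVP in the gas phase raises the barrier, counted from the separated molecules, by 12.4 kcal/mol.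

What happens when the structures stay fixed and only the method for the energy is swapped? On the geometries optimised at B3LYP-D3(BJ)/def2-SVP, the saddle point's and those of the minima on both sides, the barrier in electronic energy above the separated molecules in the gas phase comes to 21.4 kcal/mol at B3LYP-D3(BJ)/def2-SVP, 22.4 kcal/mol at M06-2X/6-31G(d), 21.0 kcal/mol at PBE0-D3(BJ)/def2-SVP, 29.5 kcal/mol at ωB97X-D/def2-TZVP and 26.8 kcal/mol at ωB97M-V/def2-TZVP. Two of these can also be read as shifts. In the one case, set against B3LYP-D3(BJ)/def2-SVP, PBE0-D3(BJ)/def2-SVP//B3LYP-D3(BJ)/def2-SVP moves the barrier, counted from the separated molecules, by 0.4 kcal/mol, which counts as about the same, both in electronic energy in the gas phase. In the other, set against B3LYP-D3(BJ)/def2-SVP, ωB97X-D/def2-TZVP//B3LYP-D3(BJ)/def2-SVP raises the barrier, counted from the separated molecules, by 8.1 kcal/mol, both in electronic energy in the gas phase.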